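`[N-:2]=[N+:8]=[O:9].CC(=O)O[CH:6]=[C:5](C)C`

The ring of atoms in which the bonds change has five members at the saddle point of this step, O9, N8, N2, C5 and C6, and each of them carries its label in the reaction: `[N-:2]=[N+:8]=[O:9].CC(=O)O[CH:6]=[C:5](C)C>>CC(=O)O[C@H:6]1[O:9][N:8]=[N:2][C:5]1(C)C`. As drawn, from left to right, this step is a 1,3-dipolar cycloaddition of nitrous oxide to an alkene.

Nitrous oxide enters as `[N-:2]=[N+:8]=[O:9]`, a chain of three atoms: the terminal nitrogen N2, the central nitrogen N8 and the terminal oxygen O9. N2 carries the formal negative charge and N8 the formal positive charge, and N2-N8 and O9-N8 are both drawn as double bonds. The alkene is `CC(=O)O[CH:6]=[C:5](C)C`, and its double bond joins C6 to C5. C6 bears one hydrogen and the oxygen of an acetate group. C5 bears two methyl groups and no hydrogen. The two ends of the alkene thus carry different groups as drawn: an oxygen substituent and a hydrogen on C6, two carbon substituents on C5.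

Read across the arrow, two bonds form. O9-C6 is the new bond from the oxygen end of nitrous oxide to the carbon with the acetate group, and N2-C5 is the new bond from the nitrogen end to the carbon with the methyl groups. C6-C5 drops to a single bond, and O9-N8 drops to a single bond. N2-N8 is drawn as a double bond on both sides of the arrow. No bond breaks outright: every pair of atoms bonded in the reactants stays bonded in the product, and the formal charges on N2 and N8 are gone from the drawing.

The product is `CC(=O)O[C@H:6]1[O:9][N:8]=[N:2][C:5]1(C)C`, a neutral ring in which O9 is bonded to C6 and N8, N8 to N2, N2 to C5, and C5 to C6. The acetate group stays on C6 through its oxygen, and the methyl groups stay on C5. C6 ends with four different neighbours, the hydrogen, O9, the acetate oxygen and C5, and is drawn with a defined configuration. Two of those neighbours are oxygen atoms. C5 ends with N2, C6 and the two methyl groups, and so carries no hydrogen in the product either.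

A bond's progress is the share made of its change in Wiberg bond order from end to end of the path; the energies, electronic, in the gas phase, at B3LYP-D3(BJ)/def2-SVP, count from the complex of the two partners. This step's barrier is 28.9 kcal/mol and its reaction energy -6.0 kcal/mol. At the saddle point O9-C6 measures 2.13 Å (bond order 0.30) and N2-C5 measures 2.00 Å (bond order 0.43). On the mean the two forming bonds have come 38% of their way at the saddle point; the 71 steps of its class computed alike show a median of 42%, eight of ten between 39% and 46%: this step lies at the lower edge of that span. Up to a reaction energy of +0.9 kcal/mol, their median, these steps make up the half with the lower reaction energies, with saddle points at a median of 40%; the other half at 44%: in this class the bonds have come less far at the saddle points of the steps with the lower reaction energies; this step is of the half with the lower reaction energies. Its class beside two others computed alike, in the order of their median reaction energies; each gives that median and the median of how far the bonds have come at the saddle points: a 1,3-dipolar cycloaddition of an azomethine ylide to an alkyne, 123 steps: -67.2 kcal/mol, 21%; a Wolff rearrangement, 90 steps: -23.2 kcal/mol, 40%; this step's class, 71 steps: +0.9 kcal/mol, 42%. For steps of this kind the more reliable ωB97M-V/def2-TZVP puts the reaction energy about 6 kcal/mol lower than B3LYP-D3(BJ)/def2-SVP does, which would make it about -12 kcal/mol for this step. At ωB97M-V/def2-TZVP the median reaction energy for this step's class would be about -5 kcal/mol in place of +0.9 kcal/mol, so over half of the steps counted for it are downhill, not uphill. At ωB97M-V/def2-TZVP the median reaction energy for the Wolff rearrangement would be about -33 kcal/mol in place of -23.2 kcal/mol.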